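The trifluoromethoxy member: `O=[C:9]1[O:1][CH2:5][C@H:3]1OC(F)(F)F>>O=[C:9]=[O:1].FC(F)(F)O[CH:3]=[CH2:5]`. The propyl member: `CCC[C@H:3]1[CH2:5][O:1][C:9]1=O>>CCC[CH:3]=[CH2:5].O=[C:9]=[O:1]`.

The two reactions shown share their class: either one, taken from left to right as drawn, is a loss of carbon dioxide from a beta-lactone ([2+2] cycloreversion to an alkene).

The trifluoromethoxy member and the propyl member share one reacting core. On the left-hand side of each stands a single molecule with a four-membered ring of C3, C5, O1 and C9, and C9 also carries a carbonyl oxygen outside the ring. On the right-hand side of each stand two molecules: carbon dioxide, made up of C9, O1 and that carbonyl oxygen, and an alkene, built on C3 and C5. The C3-C9 bond and the C5-O1 bond are gone on the right-hand side, and the ring is gone with them. C3-C5 rises to a double bond, and O1-C9 rises to a double bond. The one group that is changed is the substituent on C3: the trifluoromethoxy group, bound through its oxygen, in the trifluoromethoxy member, and the propyl group, bound through a methylene carbon, in the propyl member. On each side this group sits directly on an atom whose bonds change. On the left-hand side, C3 is a ring carbon and a stereocentre; on the right-hand side, it is an alkene carbon.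

Neither kind of energy has structures of its own: structures and harmonic frequencies are those of B3LYP-D3(BJ)/def2-SVP; lower means more negative or less positive, and a lower member is named only where the two differ by more than 1.0 kcal/mol; both reaction energies are defined alike: the difference between the separate, relaxed molecules of the two sides, with the left-hand side subtracted; neither the level nor the medium changes: each number is a reaction energy at B3LYP-D3(BJ)/def2-SVP in the gas phase; the conditions behind a free energy are an ideal gas at 1 atm for each molecule, and 298.15 K; two product molecules have more free motion than the one reactant had, and only the free energy counts that gain of entropy.

Taken in electronic energy, the reaction energy is -16.7 kcal/mol in the trifluoromethoxy member's case and -9.8 kcal/mol in the propyl member's: the trifluoromethoxy member is lower in reaction energy by 6.9 kcal/mol.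

The trifluoromethoxy member has a reaction energy of -30.8 kcal/mol in free energy, the propyl member one of -23.9 kcal/mol; the trifluoromethoxy member's reaction energy is the lower of the two, by 6.9 kcal/mol.

The difference, the propyl member's reaction energy less the trifluoromethoxy member's, is itself a reaction energy: that of a formal exchange, the propyl member's reaction run forwards and the trifluoromethoxy member's run backwards.

The shifts from electronic energy to free energy are -14.1 kcal/mol (the trifluoromethoxy member) and -14.1 kcal/mol (the propyl member): the difference stays at +6.9 kcal/mol, the same to the tenth.

In this class, where 196 pairs of 106 reactions are counted, a pair's difference changes by a median of 0.4 kcal/mol, against 13.7 kcal/mol for a reaction energy alone, both as sizes; in eight pairs out of ten the change is 0.7 kcal/mol or less; a lower member can be named in electronic energy in 140 pairs: in free energy the same member is lower in 133, the other in none, and the call is too close in 7; this pair is part of that count.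

If a further pair from the class is to be judged, the difference in free energy can be put equal to the one in electronic energy, a rule that is off by 0.7 kcal/mol or less eight times out of ten; the ranking is kept in 133 of 140 ranked pairs; single reaction energies are shifted at least twice as much, 13.7 kcal/mol against 0.4 kcal/mol in the median; the counts compare one setting with the other and give no verdict on the harmonic treatment.

In this pair the difference is the same to the tenth at both settings, within the rule's 0.7 kcal/mol; and the trifluoromethoxy member keeps the lower reaction energy from electronic energy to free energy.

How often such an estimate holds was counted on some computed cases of the class; for further cases it may hold less often.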